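`C/[CH:4]=[C:3](/N)[N:9](N)[C:7]#N`

A cyano group sits on N9, and N9 stands next to the carbon-carbon double bond between C3 and C4 in the step `C/[CH:4]=[C:3](/N)[N:9](N)[C:7]#N>>C[CH:4]([C:7]#N)/[C:3](N)=[N:9]/N`. Steps of two public data sets, computed anew, with the same pattern of forming, breaking and order-changing bonds between the same elements make up its class. The reactant is an open chain with no ring as drawn and no formal charge. Its double bond joins C4 to C3. C4 bears a methyl group and one hydrogen. C3 bears an amino group and, as its third neighbour, N9. N9 has three single bonds: to C3, to the nitrogen of a second amino group, and to C7, the carbon of the cyano group. C7 has N9 as its one single-bonded neighbour and a triple bond to its terminal nitrogen. The atoms that react are C4, C3, N9 and C7, a chain in which C4 and C7 stand at the two ends. The step takes the cyano group from N9 to C4: C4-C7 forms and N9-C7 breaks. Two further bonds change order in the same step: C3-N9 rises to a double bond and C4-C3 drops to a single bond. At the saddle point C4, C3, N9 and C7 make up a ring of four atoms. The nitrogen-nitrogen bond, both amino groups, the methyl group and the triple bond of the cyano group stand in both structures, and every hydrogen stays on its atom, so reactant and product are isomers. In the product `C[CH:4]([C:7]#N)/[C:3](N)=[N:9]/N`, C4 is a saturated carbon with four different neighbours: the methyl group, one hydrogen, the cyano group and C3. Both barriers are electronic energies in the gas phase, counted from the minimum at the reactant end of the path, on geometries from B3LYP-D3(BJ)/def2-SVP. This step's barrier reads 39.5 kcal/mol at M06-2X/def2-TZVP and 37.8 kcal/mol at ωB97M-V/def2-TZVP, a move by -1.7 kcal/mol. The 196 steps of its class computed alike show -1.6 kcal/mol in the median for that change, eight of ten between -2.2 kcal/mol and 0.0 kcal/mol: this step lies inside that span. In eight of ten or more of these steps the class's median, added to the barrier at M06-2X/def2-TZVP, gave the barrier at ωB97M-V/def2-TZVP to within 1.6 kcal/mol: on a next step of the class computed alike allow for that much. For this step the sum is 37.9 kcal/mol and the barrier at ωB97M-V/def2-TZVP 37.8 kcal/mol: 0.1 kcal/mol apart, within the allowance; taken as it is, the barrier at M06-2X/def2-TZVP misses that at ωB97M-V/def2-TZVP by 1.7 kcal/mol; this step is itself among the 196 steps counted.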